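Exam question: which number is "the barrier" of the step `CO[C:1]([CH:4]=[CH2:9])=[CH2:5].N#Cc1cccc([CH:8]=[O:2])c1>>CO[C:1]1=[CH:4][CH2:9][C@H:8](c2cccc(C#N)c2)[O:2][CH2:5]1`?

Two bonds have to be made, C9-C8 and C5-O2. C8-O2 drops to a single bond, C1-C5 drops to a single bond and C9-C4 drops to a single bond, while C4-C1 rises to a double bond. The ring of the product has six members: C1, C4, C9, C8, O2 and C5. The methoxy group stays on C1, and the aryl ring with its cyano group stays on C8. As drawn, from left to right, this step is a hetero-Diels-Alder reaction of a diene with a heterodienophile. The transition state is exo, and its reacting atoms form a ring of six atoms.

In which kind of energy is the barrier of this step quoted? From which zero is it counted? A barrier needs a convention before it has a value. Unless the sentence names something else, read every energy as electronic energy at ωB97M-V/def2-TZVP on geometries from B3LYP-D3(BJ)/def2-SVP in the gas phase and every barrier as measured from the separated molecules. The saddle point carries a 30.7 kcal/mol barrier above the separated molecules, in electronic energy at ωB97M-V/def2-TZVP//B3LYP-D3(BJ)/def2-SVP in the gas phase.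

The bare electronic energy is the bottom rung of a ladder of kinds of energy. The next rung is a 32.2 kcal/mol barrier above the separated molecules, in electronic energy with zero-point energy at ωB97M-V/def2-TZVP//B3LYP-D3(BJ)/def2-SVP in the gas phase. The rung after that is a 31.5 kcal/mol barrier above the separated molecules, in enthalpy at ωB97M-V/def2-TZVP//B3LYP-D3(BJ)/def2-SVP in the gas phase. The following rung is the quantity that enters the rate expression of transition-state theory: the difference between the transition state and the reference state in the thermodynamic potential at constant temperature and pressure. For the harmonic treatment the calculation arrives at a 45.2 kcal/mol barrier above the separated molecules, in free energy (harmonic, 1 atm) at ωB97M-V/def2-TZVP//B3LYP-D3(BJ)/def2-SVP in the gas phase. The treatment of the low modes comes next, with a 46.5 kcal/mol barrier above the separated molecules, in free energy (low modes after Grimme, 1 atm) at ωB97M-V/def2-TZVP//B3LYP-D3(BJ)/def2-SVP in the gas phase. The standard state is the last variable on the ladder. The harmonic treatment then comes to a 43.3 kcal/mol barrier above the separated molecules, in free energy (harmonic, 1 M) at ωB97M-V/def2-TZVP//B3LYP-D3(BJ)/def2-SVP in the gas phase. The low-mode treatment comes to a 44.6 kcal/mol barrier above the separated molecules, in free energy (low modes after Grimme, 1 M) at ωB97M-V/def2-TZVP//B3LYP-D3(BJ)/def2-SVP in the gas phase.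

All of these values start from the separated molecules. From where else can the count start? The two molecules can also be taken as a complex of the two partners, and that complex is the second zero. Counted from the complex of the two partners the barrier in electronic energy at B3LYP-D3(BJ)/def2-SVP in the gas phase is 6.9 kcal/mol higher than counted from the separated molecules. The depth of the complex is no sharp number here: in a double-zeta basis close partners borrow each other's basis functions, and that lowers both the complex and the transition state by a few kcal/mol against the separated molecules. Now return to the energies of the ladder above, with the complex as the zero. The saddle point then carries a 35.8 kcal/mol barrier above the complex of the two partners, in electronic energy at ωB97M-V/def2-TZVP//B3LYP-D3(BJ)/def2-SVP in the gas phase. For the harmonic free energy the figure is a 39.1 kcal/mol barrier above the complex of the two partners, in free energy (harmonic, 1 atm) at ωB97M-V/def2-TZVP//B3LYP-D3(BJ)/def2-SVP in the gas phase. With the low modes after Grimme the figure is a 38.3 kcal/mol barrier above the complex of the two partners, in free energy (low modes after Grimme, 1 atm) at ωB97M-V/def2-TZVP//B3LYP-D3(BJ)/def2-SVP in the gas phase.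

Where does the step lead? The ring closure has a reaction energy that comes to -11.9 kcal/mol between the minima at the two ends of the path, in electronic energy at B3LYP-D3(BJ)/def2-SVP in the gas phase. The step has a reaction energy that comes to -15.4 kcal/mol between the minima at the two ends of the path, in electronic energy at ωB97M-V/def2-TZVP//B3LYP-D3(BJ)/def2-SVP in the gas phase.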